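Which bonds have to break in `O=[C:7]1[CH2:5][C@H:6](C2CCC2)[CH2:3]1>>O=[C:7]=[CH2:5].C1CC([CH:6]=[CH2:3])C1`? C5-C6 and C3-C7, and no new bond forms.

The step drawn here, read from left to right, is a [2+2] cycloreversion of a cyclobutanone to a ketene and an alkene.

What is the reactant? `O=[C:7]1[CH2:5][CH:6](C2CCC2)[CH2:3]1` is a four-membered cyclic ketone: C7 carries the carbonyl oxygen and is joined to the methylene carbons C5 and C3, and these two are both joined to C6. C6 bears one hydrogen and a cyclobutyl group.

What are the two products? C5, C7 and the oxygen make up the ketene `[CH2:5]=[C:7]=O`, in which C5-C7 rises to a double bond. C6 and C3 are the alkene carbons of `[CH2:3]=[CH:6]C1CCC1`, in which C6-C3 rises to a double bond. There C3 is a methylene end, and C6 carries the cyclobutyl group and one hydrogen.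

Each barrier stands above the reactant at its lowest located minimum; the barriers told here are electronic energies, all at B3LYP-D3(BJ)/def2-SVP; no structure was relaxed in a solvent model: each such model acts on the gas-phase geometries as they are.

For this step the calculation gives a barrier of 43.2 kcal/mol in a conductor-like polarizable continuum model of acetonitrile and of 44.2 kcal/mol in the SMD (solvation model based on density) continuum model of acetonitrile: a change of +1.0 kcal/mol.

Taking the 53 counted steps of the class together, a median shift of +1.1 kcal/mol is found, and a span of +0.8 kcal/mol to +1.4 kcal/mol for eight of ten; this step, itself counted, lies within that span.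

Should a further step of the class come up, its barrier in the conductor-like model of acetonitrile plus 1.1 kcal/mol stands for the one in the SMD model of acetonitrile, plus or minus 0.3 kcal/mol, the span's greatest distance from the median; what the margin covers is the shift's spread among the counted steps, not a model's error.

For the step at hand, 43.2 kcal/mol plus 1.1 kcal/mol gives 44.3 kcal/mol, while the SMD model of acetonitrile gives 44.2 kcal/mol, so that 0.1 kcal/mol lies between the two, inside the margin; the barrier in the conductor-like model of acetonitrile, left as it is, lies 1.0 kcal/mol from the value computed in the SMD model of acetonitrile.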